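The bonds to make and break can be read straight from the drawing: `C/[N:1]=[N+:5](\C)[N-:2]C.FC(F)[C:4]#[CH:9]>>C[N:1]1[N:5](C)[N:2](C)[C:4](C(F)F)=[CH:9]1`. The step drawn here, read from left to right, is a 1,3-dipolar cycloaddition of an azimine to an alkyne. N1-C9 and N2-C4 are the two bonds to make, and they join the two ends of a nitrogen chain to the two carbons of the alkyne. The drawing breaks no bond. N1-N5 drops to a single bond, and the triple bond C4-C9 becomes a double bond. The molecule on the left is a chain of three nitrogens, with N5 in the middle, N1 at one end and N2 at the other. Each of the three nitrogens carries a methyl group. N1 is double-bonded to N5, N5 bears the formal plus charge, and N2 bears the formal minus charge. Its partner is a small terminal alkyne. C9 is the end carbon and carries a hydrogen, while C4 carries a difluoromethyl group, with both fluorines on the one carbon attached to C4. The product is a single neutral molecule with no formal charges. It is a ring of five atoms, three nitrogens in a row and two carbons, with the nitrogen chain supplying three ring atoms and the alkyne two. A reaction energy is the difference between the separate, relaxed molecules of the two sides; both levels are run on one set of geometries, from B3LYP-D3(BJ)/def2-SVP; all energies are electronic energies in the gas phase. The reaction energy of this step is -59.8 kcal/mol at B3LYP-D3(BJ)/def2-SVP, -50.5 kcal/mol at B3LYP-D3(BJ)/def2-TZVP: the reaction energy shifts by +9.3 kcal/mol. Over 413 counted steps of this class, the shift has a median of +9.5 kcal/mol, eight of ten from +7.8 kcal/mol to +11.4 kcal/mol; this step, one of those counted, lies inside that span. With a further step of this class in hand, add 9.5 kcal/mol to the value at B3LYP-D3(BJ)/def2-SVP, and the result estimates that step's reaction energy at B3LYP-D3(BJ)/def2-TZVP, with a margin of 1.9 kcal/mol (how far that span reaches from its median); such a margin covers the move from one level to the other and says nothing of the error left at the second. This step by the rule: -59.8 kcal/mol plus 9.5 kcal/mol comes to -50.3 kcal/mol, against -50.5 kcal/mol at B3LYP-D3(BJ)/def2-TZVP; the difference, 0.2 kcal/mol, is inside the margin.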